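In `COC(=O)[C@:7]12[C@@H](C)[C@H](SC)[C@H:9]([CH:1]=[CH:4]1)[O:3][C:5]2=O>>COC(=O)[C:7]1=[CH:4][CH:1]=[CH:9][C@@H](SC)[C@@H]1C.O=[C:5]=[O:3]` two bonds have to break, C7-C5 and C9-O3, and no pair of atoms apart in the reactant has to be joined. The step drawn here, read from left to right, is a retro-Diels-Alder loss of carbon dioxide from the bicyclic adduct of a 2-pyrone and an alkene. The reactant `COC(=O)[C@:7]12[CH:4]=[CH:1][C@H:9]([O:3][C:5]1=O)[C@@H](SC)[C@@H]2C` has two bridgehead carbons, C7 and C9, linked by three bridges of two atoms each. One bridge is the carbon-carbon double bond between C4 and C1, with C4 attached to C7 and C1 attached to C9. The second is the lactone unit, whose carbonyl carbon C5 is attached to C7 and whose ring oxygen O3 is attached to C9. The third consists of two saturated carbons: the one attached to C7 bears a methyl group, and the one attached to C9 bears a methylthio group. C7 is a quaternary carbon, and its fourth substituent is a methyl ester group. C9 bears one hydrogen, as do C1 and C4. Cleavage of the two bonds releases C5, with O3 and the carbonyl oxygen, as carbon dioxide `O=[C:5]=[O:3]`, in which O3-C5 rises to a double bond. The other product is `COC(=O)[C:7]1=[CH:4][CH:1]=[CH:9][C@@H](SC)[C@@H]1C`, a six-membered ring in which C7-C4 rises to a double bond, C1-C9 rises to a double bond, and C4-C1 drops to a single bond. The ester group now stands on an alkene carbon, C7, and C9 is an alkene carbon that keeps its hydrogen. Geometries from B3LYP-D3(BJ)/def2-SVP; on them electronic energies in the gas phase, barriers from the reactant at its lowest located minimum. This step's barrier is 26.2 kcal/mol at B3LYP-D3(BJ)/def2-SVP and 24.2 kcal/mol at B3LYP-D3(BJ)/def2-TZVP: it moves by -2.0 kcal/mol. Eight of ten of the 244 steps of its class computed alike show a move between -3.0 kcal/mol and -1.9 kcal/mol, with a median of -2.4 kcal/mol: this step lies inside that span. What carries over to a next step computed alike is the barrier at B3LYP-D3(BJ)/def2-SVP plus the class's median, with an allowance of 0.6 kcal/mol, as an estimate of the barrier at B3LYP-D3(BJ)/def2-TZVP: eight of ten or more of the counted steps lay inside. Left as it stands, this step's 26.2 kcal/mol at B3LYP-D3(BJ)/def2-SVP lies 2.0 kcal/mol from its barrier at B3LYP-D3(BJ)/def2-TZVP; the class's median added gives a sum of 23.8 kcal/mol, 0.4 kcal/mol away: within the allowance. This step is itself among the 244 steps counted. On the same geometries the more reliable ωB97M-V/def2-TZVP gives this step a barrier of 33.9 kcal/mol.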